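`CCC(=O)c1cccc[c:8]1[O:4]/[C:2](C)=[N:1]/C>>CCC(=O)c1cccc[c:8]1[N:1](C)[C:2](C)=[O:4]`

`CC(=O)c1cccc[c:8]1[O:4]/[C:2](C)=[N:1]/C>>CC(=O)c1cccc[c:8]1[N:1](C)[C:2](C)=[O:4]`

As drawn, from left to right, either reaction is a Chapman rearrangement.

What stays the same in both reactions is the reacting core. In the propanoyl member and the acetyl member alike, the reactant is an aryl imidate: a benzene ring whose carbon C8 carries O4, with O4 joined to C2. C2 bears a methyl group and is double-bonded to N1, and N1 bears a methyl group of its own. In each reaction the C8-N1 bond forms and the C8-O4 bond breaks. The O4-C2 bond rises to a double bond, and the C2-N1 bond drops to a single bond. The ring is thus attached to N1 in place of O4, while C2 keeps its methyl group and N1 keeps its own. The one group that differs is the acyl group of the ketone, on the ring carbon next to C8. It is a propanoyl group in the propanoyl member and an acetyl group in the acetyl member, with an ethyl group on the ketone carbon of the former and a methyl group on that of the latter. This group sits next to a reacting atom, on a ring carbon that neither gains nor loses a bond. Each product is a tertiary amide: N1 carries its methyl group, C2 and the ring at C8, C2 carries O4 and its methyl group, and the ketone stands on the neighbouring ring carbon.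

At 1.0 kcal/mol or less a gap counts as too close to call; for either member a barrier is the height above the reactant at its lowest located minimum; both media use one set of geometries, optimised in the gas phase; every barrier below is an electronic energy at B3LYP-D3(BJ)/def2-SVP. In the gas phase the calculation gives 33.7 kcal/mol for the propanoyl member and 32.3 kcal/mol for the acetyl member, a gap of 1.4 kcal/mol with the acetyl member as the lower. In a conductor-like polarizable continuum model of toluene the barrier is 33.4 kcal/mol for the propanoyl member and 31.8 kcal/mol for the acetyl member; the gap is 1.6 kcal/mol, and the lower barrier is the acetyl member's. From the gas phase to the conductor-like model of toluene the propanoyl member's barrier moves by -0.3 kcal/mol and the acetyl member's by -0.5 kcal/mol; the gap between the two, counted as the acetyl member's barrier less the propanoyl member's, changes from -1.4 kcal/mol to -1.6 kcal/mol, by 0.2 kcal/mol. Over 178 counted pairs, made of 132 reactions of this class, by size, the median move is 1.1 kcal/mol for a barrier and 0.4 kcal/mol for a gap, and eight gaps of ten move by 0.8 kcal/mol or less; where the gap is called in the gas phase, in 99 pairs, the order holds in the conductor-like model of toluene in 85, turns in none and is too close to call in 14; this pair is among those counted. With a further pair of the class in view, the estimate of the gap in the conductor-like model of toluene is the gap in the gas phase, to within 0.8 kcal/mol in eight cases of ten; the barriers themselves move at least twice as far: 1.1 kcal/mol in the median against 0.4 kcal/mol; the 0.8 kcal/mol comes from the spread of the gaps' moves and says nothing of the error of the continuum model. This pair's gap moves by 0.2 kcal/mol, within the allowance of 0.8 kcal/mol; the pair's order holds: the acetyl member has the lower barrier in the gas phase and in the conductor-like model of toluene.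

How often such an estimate holds was counted on some computed cases of the class; for further cases it may hold less often.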